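Which groups sit on the reacting atoms of `[CH:4]#[N+:5][CH2-:9].CN(C)C(=O)C[C:2]#[CH:3]>>CN(C)C(=O)C[C:2]1=[CH:3][CH:4]=[N:5][CH2:9]1`? In the alkyne, C3 is the terminal carbon and bears one hydrogen. C2 carries a methylene group, and that methylene leads to a dimethylamide group. The other partner has no substituent: C4 bears one hydrogen, N5 the formal positive charge, and C9 is a methylene end with the formal negative charge.

What must change? Two bonds form, C4-C3 and C9-C2. The product `CN(C)C(=O)CC1=CC=NC1` holds a five-membered ring.

The step drawn here, read from left to right, is a 1,3-dipolar cycloaddition of a nitrile ylide to an alkyne.

What might one foresee from these structures? The forecaster reasoned that this unsubstituted dipole is highly reactive. It thought of the amide arm as a spectator on an unactivated alkyne. Such a pair should add readily. The forecaster also reasoned that two pi bonds give way to two strong single bonds, and that the instability of the ylide is released as well.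

How high is the barrier, then? To put a figure on it, what follows is electronic energy at ωB97M-V/def2-TZVP on geometries from B3LYP-D3(BJ)/def2-SVP in the gas phase, with each barrier counted from the separated molecules, wherever nothing else is named. The addition has to cross a barrier of 7.7 kcal/mol in electronic energy above the separated molecules at ωB97M-V/def2-TZVP//B3LYP-D3(BJ)/def2-SVP in the gas phase. On the height of the saddle point, the blind forecast of 7.0 kcal/mol for the barrier in electronic energy above the separated molecules at ωB97M-V/def2-TZVP//B3LYP-D3(BJ)/def2-SVP in the gas phase was 0.7 kcal/mol too low, which counts as a hit.

What happens to that figure in other kinds of energy? Zero-point energy comes in with a barrier of 9.1 kcal/mol in electronic energy with zero-point energy above the separated molecules at ωB97M-V/def2-TZVP//B3LYP-D3(BJ)/def2-SVP in the gas phase. Enthalpy gives a barrier of 8.5 kcal/mol in enthalpy above the separated molecules at ωB97M-V/def2-TZVP//B3LYP-D3(BJ)/def2-SVP in the gas phase. Free energy brings a barrier of 20.0 kcal/mol in free energy (harmonic, 1 atm) above the separated molecules at ωB97M-V/def2-TZVP//B3LYP-D3(BJ)/def2-SVP in the gas phase. Treating the low modes after Grimme brings a barrier of 21.0 kcal/mol in free energy (low modes after Grimme, 1 atm) above the separated molecules at ωB97M-V/def2-TZVP//B3LYP-D3(BJ)/def2-SVP in the gas phase.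

Which reference state applies? A standard state is the reference condition at which every species is taken to stand when a free energy is quoted, and for dissolved species it is a fixed concentration. On the molar state, the calculation arrives at a barrier of 18.1 kcal/mol in free energy (harmonic, 1 M) above the separated molecules at ωB97M-V/def2-TZVP//B3LYP-D3(BJ)/def2-SVP in the gas phase. With the low modes after Grimme on that state, the figure is a barrier of 19.1 kcal/mol in free energy (low modes after Grimme, 1 M) above the separated molecules at ωB97M-V/def2-TZVP//B3LYP-D3(BJ)/def2-SVP in the gas phase.

What do other levels say on the same structures? Level after level on the same structures (the saddle point and the minima on both sides, from B3LYP-D3(BJ)/def2-SVP), the barrier in electronic energy above the separated molecules in the gas phase reads 4.7 kcal/mol at B3LYP-D3(BJ)/def2-SVP, 8.1 kcal/mol at ωB97X-D/6-311+G(d,p), 7.1 kcal/mol at ωB97X-D/def2-SVP, 9.2 kcal/mol at ωB97X-D/def2-TZVP and 7.7 kcal/mol at ωB97M-V/def2-TZVP. Each of the other functional and basis combinations can be set against the level of the geometries. To begin with, in electronic energy in the gas phase, the change from B3LYP-D3(BJ)/def2-SVP to ωB97X-D/def2-SVP//B3LYP-D3(BJ)/def2-SVP raises the barrier, counted from the separated molecules, by 2.4 kcal/mol. Next, in electronic energy in the gas phase, the change from B3LYP-D3(BJ)/def2-SVP to ωB97X-D/6-311+G(d,p)//B3LYP-D3(BJ)/def2-SVP raises the barrier, counted from the separated molecules, by 3.4 kcal/mol. Then, in electronic energy in the gas phase, the change from B3LYP-D3(BJ)/def2-SVP to ωB97X-D/def2-TZVP//B3LYP-D3(BJ)/def2-SVP raises the barrier, counted from the separated molecules, by 4.5 kcal/mol.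

What does a surrounding continuum do? For the first medium, at B3LYP-D3(BJ)/def2-SVP, in electronic energy, a conductor-like polarizable continuum model of acetonitrile in place of the gas phase raises the barrier, counted from the separated molecules, by 3.4 kcal/mol. Beside it, at B3LYP-D3(BJ)/def2-SVP, in electronic energy, the SMD (solvation model based on density) continuum model of acetonitrile in place of the gas phase raises the barrier, counted from the separated molecules, by 3.2 kcal/mol. For the second medium, at B3LYP-D3(BJ)/def2-SVP, in electronic energy, a conductor-like polarizable continuum model of toluene in place of the gas phase raises the barrier, counted from the separated molecules, by 1.9 kcal/mol. Beside that, at B3LYP-D3(BJ)/def2-SVP, in electronic energy, the SMD (solvation model based on density) continuum model of toluene in place of the gas phase raises the barrier, counted from the separated molecules, by 1.6 kcal/mol.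

Where does the step lead? The step has a reaction energy of -91.3 kcal/mol in electronic energy between the minima at the two ends of the path at ωB97M-V/def2-TZVP//B3LYP-D3(BJ)/def2-SVP in the gas phase. It also has a reaction energy of -87.2 kcal/mol in electronic energy between the minima at the two ends of the path at B3LYP-D3(BJ)/def2-SVP in the gas phase. The two sides show a reaction energy of -96.1 kcal/mol in electronic energy between the separate, relaxed molecules of the two sides at ωB97M-V/def2-TZVP//B3LYP-D3(BJ)/def2-SVP in the gas phase. The blind forecast of -68.0 kcal/mol for the reaction energy in electronic energy between the separate, relaxed molecules of the two sides at ωB97M-V/def2-TZVP//B3LYP-D3(BJ)/def2-SVP in the gas phase was 28.1 kcal/mol too high.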